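`C1CCC(/[CH:1]=[S+:5]/[O-:2])C1.CC(=O)[C:8]#[CH:7]`

Two new bonds have to be made: C1-C7 forms between the carbon of the carbon-sulfur double bond and the terminal alkyne carbon, and O2-C8 forms between the oxygen on sulfur and the internal alkyne carbon. No bond breaks outright; C1-S5 drops to a single bond, and C7-C8 drops to a double bond. The whole change is `C1CCC(/[CH:1]=[S+:5]/[O-:2])C1.CC(=O)[C:8]#[CH:7]>>CC(=O)[C:8]1=[CH:7][C@@H:1](C2CCCC2)[S:5][O:2]1`. One partner, `[O-:2]/[S+:5]=[CH:1]/C1CCCC1`, has its reacting atoms in a row: C1, S5 and O2. As drawn, S5 carries a formal positive charge and O2 a formal negative charge, with S5 doubly bonded to C1 and singly bonded to O2. C1 bears one hydrogen and a cyclopentyl group, and that group stands trans to O2 across the double bond. The other partner, `[CH:7]#[C:8]C(C)=O`, is methyl ethynyl ketone. Its terminal alkyne carbon, C7, bears one hydrogen, and its internal alkyne carbon, C8, bears an acetyl group, whose carbonyl carbon is bonded directly to C8. At the transition state the reacting atoms form a ring of five atoms. Round the ring of the product, `CC(=O)[C:8]1=[CH:7][C@@H:1](C2CCCC2)[S:5][O:2]1`, the atoms run O2, S5, C1, C7, C8. The drawn product carries no formal charges. The acetyl group stays on C8, which is now a ring carbon bonded to O2 and doubly bonded to C7. C7 keeps its hydrogen. The cyclopentyl group stays on C1, which also keeps its hydrogen, lies between S5 and C7, and is a stereocentre in the product. S5 has no substituent beyond its two ring neighbours. As drawn, this reaction is a 1,3-dipolar cycloaddition of a sulfine (a thiocarbonyl oxide) to an alkyne; a card of that class is counted over 44 such reactions that we have computed ourselves, each with a path that joins its two ends; all of them are computed here along the path that bonds the substituted carbon of the alkyne to the oxygen end of the dipole, and vary in the group trans to the oxygen on the thiocarbonyl S-oxide's hydrogen-bearing carbon and in the group on the triple bond. At ωB97M-V/def2-TZVP//B3LYP-D3(BJ)/def2-SVP in the gas phase, all energies are electronic; a barrier counts from the separated molecules. The card's median barrier is 17.9 kcal/mol, and eight of ten of its barriers lie between 15.9 kcal/mol and 20.4 kcal/mol. With each member left out in turn, the median of the others misses its barrier by 1.3 kcal/mol on the mean and comes within two kcal/mol for 75% of them. This reaction's own estimate, made without it, is 18.0 kcal/mol. Computed for this reaction itself, the barrier is 17.8 kcal/mol. Among the card's barriers this one lies inside the span that holds eight of ten. At 0.2 kcal/mol too high, the estimate's miss is smaller than the card's mean error of 1.3 kcal/mol. At the saddle point, C1-C7 measures 2.06 Å to 2.24 Å in eight of ten of the card's reactions, 2.10 Å by the card's estimate and 2.08 Å in the calculation; O2-C8 measures 2.13 Å to 2.42 Å in eight of ten of the card's reactions, 2.35 Å by the card's estimate and 2.41 Å in the calculation. As judged by how far its bonds have changed, the saddle point is early.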